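The question is how far along its path the saddle point of this step lies, how that goes with the reaction energy, and whether this step goes with its class.

Read off the drawn reactant `C[C:3]1(C)[C:6](=O)[O:2][C@H:8]1c1cccc(C(F)(F)F)c1`, the groups at the reacting atoms are these. C3 carries two methyl groups and has no hydrogen; its other two neighbours are C6 and C8. C8 carries one hydrogen and an aryl ring, and it is a stereocentre as drawn. That aryl ring bears a trifluoromethyl group in the meta position relative to C8. C6 is the carbonyl carbon of the ester group: it bears a doubly bonded oxygen and is joined to O2 and C3. O2 links C6 to C8. The reactant holds a four-membered ring that runs from C3 to C6, from C6 to O2, from O2 to C8, and from C8 back to C3.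

On the product side stand `C[C:3](C)=[CH:8]c1cccc(C(F)(F)F)c1` and `O=[C:6]=[O:2]`.

As drawn, from left to right, this step is a loss of carbon dioxide from a beta-lactone ([2+2] cycloreversion to an alkene).

The answer starts from the bonds. Two bonds of the ring break: C3-C6 breaks, and C8-O2 breaks. No bond forms between atoms that stand apart in the reactant. C3 and C8 are neighbours in the ring already, and O2 and C6 are neighbours too. The other two ring bonds change in order: C3-C8 rises to a double bond, and O2-C6 rises to a double bond. Four bonds carry the change, every one of them a bond of the ring.

The ring is thus divided across, and one molecule gives two. In the alkene, C3 keeps its two methyl groups, and C8 keeps its hydrogen and its aryl ring, with C8 no longer a stereocentre. In carbon dioxide, C6 holds O2 and the former carbonyl oxygen by two double bonds and has no other neighbour. The methyl groups, the aryl ring and the trifluoromethyl group change no bond of their own in the drawn equation.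

What the structures leave open is how far C3-C6 and C8-O2 have each come at the saddle point.

Counted from the minimum at the reactant end of the path, the energies are electronic, at B3LYP-D3(BJ)/def2-SVP in the gas phase; how far a bond has come is measured by the share made of its change in Wiberg bond order from end to end of the path. The barrier comes to 38.3 kcal/mol, the reaction energy to -15.8 kcal/mol. The saddle point has C3-C6 at 1.75 Å (bond order 0.59) and C8-O2 at 2.22 Å (bond order 0.17). There the two breaking bonds have come 58% of their way on the mean; in its class, 142 steps computed alike, the median is 59% and eight of ten lie between 57% and 60%: this step lies at the lower edge of that span, within a point of its end. Cut in two at their median reaction energy, -14.7 kcal/mol, these steps stand so: the more downhill half has its saddle points at a median of 59%, the other half at 59%: within a point of each other: in this class the two halves do not part; this step is of the more downhill half. Beside two other classes computed alike, from the most downhill on, each with its median reaction energy and the median of how far the bonds have come at its saddle points: 258 steps of the kind a 1,3-dipolar cycloaddition of an azomethine ylide to an alkene: -43.0 kcal/mol, 27%; this step's own class, 142 steps: -14.7 kcal/mol, 59%; 45 steps of the kind a loss of dihydrogen from a cyclohexa-1,4-diene to an arene: -3.4 kcal/mol, 47%. In 0 of every 100 steps of this step's class the bond that stands in C3-C6's place is further along at the saddle point than the one in C8-O2's, in 98 the other way round; in 2 the two are level or no call can be made; in this step C8-O2 is the further along. Eight of ten or more of the steps of this step's class keep within 2 points of its median; allow for as much on a next step of the class.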